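How far can somebody get with this step from the drawing alone: `C[C@H:9]1[CH:4]=[C:6](c2ccco2)[CH2:1][C:7](=O)[O:5]1>>C/[CH:9]=[CH:4]\[C:6](c1ccco1)=[CH2:1].O=[C:7]=[O:5]`?

The forecaster had the drawing and the list of bonds that change, and it knew the level, the medium and what was being asked. It had no number from the calculation in front of it: no distance, no energy and no bond order. So let us begin with the same drawing and read it slowly.

The molecule on the left holds a six-membered ring made of O5, C7, C1, C6, C4 and C9. C9 carries a methyl group, C6 carries a furyl group, C1 is a methylene, and C7 is a carbonyl carbon bonded to the ring oxygen O5. C4 and C6 share the one double bond of the ring. On the right stand a diene and carbon dioxide. To get from one side to the other, C1-C7 breaks and C9-O5 breaks. C1-C6 rises to a double bond, C4-C9 rises to a double bond, C6-C4 drops to a single bond, and O5-C7 rises to a double bond.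

The step drawn here, read from left to right, is a retro-hetero-Diels-Alder loss of carbon dioxide from a 3,6-dihydro-2-pyranone to a diene.

Take the height of the climb to begin with. The forecaster reasoned that strong bonds to the carboxyl group would have to break before any gain in conjugation arrived. It expected the furyl and methyl groups to lower the barrier by stabilising a partly unsaturated, partly charged transition structure.

The two breaking bonds were the next matter. The forecaster judged that C9-O5 was the weaker and more polar of the pair. It expected the breaking of that bond to place partial positive character on C9 and to leave negative charge on the fragment that becomes carbon dioxide. The forecaster thought that carbon-carbon bonds would stretch less readily, and it expected C1-C7 to end up shorter than C9-O5.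

The look of the whole structure came last. The forecaster assumed that the electronic energy change would be close to neutral. It concluded that the transition state should be central, with both bonds partly broken and the new double bonds partly formed.

Now we can turn to the calculation. Optimisation ends on a structure with a single imaginary frequency of 429i cm-1. The path runs in one stage.

Look at the carbon-carbon bond that has to go. The optimised structures have a C1-C7 distance of 1.52 Å at the reactant end of the path and a C1-C7 distance of 1.71 Å at the transition state. The forecast of 2.08 Å for C1-C7 was 0.37 Å too long.

The carbon-oxygen bond gets the same treatment, with a C9-O5 distance of 1.44 Å at the reactant end of the path and a C9-O5 distance of 2.28 Å at the transition state. The forecast of 2.25 Å for C9-O5 was 0.03 Å too short, which counts as a hit.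

Distances tell us where the atoms are, and the student's next question is how much bonding is left around the ring. For that question, the bond orders are of Wiberg's kind, in the IAO basis and the charges are IAO charges, at B3LYP-D3(BJ)/def2-SVP. The two breaking bonds come to a C1-C7 bond order of 0.68 at the transition state and a C9-O5 bond order of 0.21. Among the carbon-carbon bonds that change in order, the calculation has a C1-C6 bond order of 1.20, a C4-C9 bond order of 1.50 and a C6-C4 bond order of 1.34. The remaining bond on our list stands at an O5-C7 bond order of 1.49.

Those values can also be read as progress. C1-C7 stands at 29% of its change in bond order, and C9-O5 stands at 77% of its change in bond order. Along the path C1-C7 lags behind C9-O5. The imaginary mode divides the motion as well: C1-C7 makes up 40% of the stretching of the two breaking bonds in the imaginary mode, and C9-O5 makes up 60% of the stretching of the two breaking bonds in the imaginary mode. On average the two breaking bonds stand at 53% of their change in bond order at the transition state. The blind forecast that the transition state would be central holds: the transition state is central.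

That leaves the height of the climb itself. Here is the convention for it: energies are given in electronic energy at ωB97M-V/def2-TZVP//B3LYP-D3(BJ)/def2-SVP in the gas phase, unless something else is named, and a barrier is counted from the minimum at the reactant end of the path. On the geometries optimised at B3LYP-D3(BJ)/def2-SVP, the saddle point's and those of the minima on both sides, the barrier in electronic energy above the minimum at the reactant end of the path in the gas phase comes to 39.2 kcal/mol at B3LYP-D3(BJ)/def2-SVP, 46.3 kcal/mol at M06-2X/6-311+G(d,p), 49.6 kcal/mol at M06-2X/6-31G(d), 43.3 kcal/mol at ωB97X-D/6-311+G(d,p) and 46.4 kcal/mol at ωB97M-V/def2-TZVP. The blind forecast of 37.0 kcal/mol for the barrier in electronic energy above the minimum at the reactant end of the path at ωB97M-V/def2-TZVP//B3LYP-D3(BJ)/def2-SVP in the gas phase was 9.4 kcal/mol too low.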